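`CC[N-:3]/[N+:7](C)=[N:8]/C.Cl[C:2]#[CH:9]>>CC[N:3]1[N:7](C)[N:8](C)[C:2](Cl)=[CH:9]1`

`C/[N:8]=[N+:7](\C)[N-:3]C(=O)C(F)(F)F.Cl[C:2]#[CH:9]>>C[N:8]1[N:7](C)[N:3](C(=O)C(F)(F)F)[CH:9]=[C:2]1Cl`

Taken from left to right as drawn, the one reaction is a 1,3-dipolar cycloaddition of an azimine to an alkyne and so is the other.

In both reactions the left-hand side holds the same alkyne, with chlorine on C2 and hydrogen on C9, and an azimine whose chain of three nitrogen atoms runs N3, N7, N8, with a methyl group on each of N7 and N8. As drawn, N3 bears a formal negative charge, N7 a formal positive charge, and N7 and N8 share a double bond. The right-hand side of each reaction is one neutral molecule, with a ring of five atoms in the sequence N3, N7, N8, C2, C9. Two bonds are new there, N8-C2 and N3-C9, and they join the alkyne to both ends of the chain. N8-N7 drops to a single bond and C2-C9 drops to a double bond; no bond is lost outright, and the two formal charges are gone. The one changed group sits on N3: an ethyl group in the ethyl member, bound through its methylene carbon, and a trifluoroacetyl group in the trifluoroacetyl member, bound through its carbonyl carbon. N3 is itself an atom with a new bond, and the group sits directly on it on each side, as a substituent of the ring on the right.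

Lower means further towards the negative; at 1.0 kcal/mol or less apart, two reaction energies are too close to call; for both members the reaction energy is taken between the separate, relaxed molecules of the two sides, right-hand side less left-hand side; the structures of reactants and products were optimised once, in the gas phase, and both media use them; the level B3LYP-D3(BJ)/def2-SVP and electronic energy are common to the four reaction energies. The reaction energies in the gas phase are -60.4 kcal/mol (the ethyl member) and -69.6 kcal/mol (the trifluoroacetyl member); the difference comes to 9.2 kcal/mol, and the lower value belongs to the trifluoroacetyl member. For the reaction energy in a conductor-like polarizable continuum model of acetonitrile the calculation returns -55.7 kcal/mol for the ethyl member and -60.8 kcal/mol for the trifluoroacetyl member: a difference of 5.1 kcal/mol, and the trifluoroacetyl member lies lower. The trifluoroacetyl member's reaction energy less the ethyl member's equals the energy of an exchange on paper, in which the trifluoroacetyl member's reaction runs forwards and the ethyl member's backwards. As the medium changes, the ethyl member's reaction energy shifts by +4.7 kcal/mol, the trifluoroacetyl member's by +8.8 kcal/mol: the difference goes from -9.2 kcal/mol to -5.1 kcal/mol, a change of 4.1 kcal/mol. In this class, where 570 pairs of 377 reactions are counted, a reaction energy shifts by 6.7 kcal/mol in the median, a difference by 1.4 kcal/mol (sizes only); eight in ten differences change by 3.1 kcal/mol at most; of 447 pairs with a lower member in the gas phase, that member is still the lower in the conductor-like model of acetonitrile in 399, the other one in 4, and the call is too close in 44; this pair was itself counted. Looking ahead to the next pair of this class, the difference in the gas phase serves as the estimate in the conductor-like model of acetonitrile, to within 3.1 kcal/mol eight times out of ten; in 399 of the 447 ranked pairs the lower member stays the same; the 1.4 kcal/mol of a difference compares with 6.7 kcal/mol for a reaction energy on its own: at least double; whether the continuum model is right in itself, these counts do not say. Held against that rule, this pair's difference changes by 4.1 kcal/mol, outside the rule's 3.1 kcal/mol; the trifluoroacetyl member stays the lower member, in the gas phase and in the conductor-like model of acetonitrile.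

How often such an estimate holds was counted on some computed cases of the class; for further cases it may hold less often.

On the same geometries the more reliable ωB97M-V/def2-TZVP gives gas-phase reaction energies of -60.2 kcal/mol for the ethyl member and -66.9 kcal/mol for the trifluoroacetyl member.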